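`[C:5](=[O:2])([N:7]1[CH2:4][C@H]2C(=NN[C@H]2CC[CH2:1]1)c1ccccc1)[NH:3][c:6]1cc(ccc1)Cl`

The part that moves is the C5-N7 bond, which joins the carbonyl carbon C5 to the ring nitrogen N7. Here is the whole molecule: `[C:5](=[O:2])([N:7]1[CH2:4][C@H]2C(=NN[C@H]2CC[CH2:1]1)c1ccccc1)[NH:3][c:6]1cc(ccc1)Cl`. The step is a rotation around the carbon-nitrogen bond in a urea. N7 sits in a saturated seven-membered ring, between the methylene arms C1 and C4, and that ring is fused to a five-membered ring holding a pair of bonded nitrogens and a phenyl group. On the far side of C5, N3 carries a hydrogen and a chlorophenyl ring, attached through C6. Behind energies and coordinates stands OrbMol v2 (a neural network potential).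

The forecaster looked at N7, a dialkylated amide-type nitrogen, and judged its partial double bond to C5 weaker than in a simple amide, because C5 also took donation from N3. The forecaster noted that the aryl ring at C6, made slightly electron-poor by the chlorine, trimmed the donation from N3, leaving it a somewhat weaker competitor than an alkyl-bearing nitrogen. In the gas phase, with nothing around to stabilise the polar form, this pointed to a moderate barrier. At the saddle point the forecaster pictured the ring plane at N7 standing roughly perpendicular to the urea plane, with N7 pyramidalised and its lone pair near the carbonyl plane, cutting its link with C5. N3 was thought to compensate by donating harder, tightening its bond to C5, while the axis stretched toward an ordinary single bond. Crowding between the ring arms and the N3 side in the starting form was taken to trim the barrier a little, as twisting relieved it. The fused pyrazoline near C4 added some asymmetry, but with no strong hydrogen bond to lose, the forecaster made no large correction.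

Now the calculation. Gas-phase electronic energy is meant, counted from the starting minimum. The path has a climb of 9.2 kcal/mol to the saddle point. One starting conformer lies behind the barrier. On the barrier the forecaster offered 11.5 kcal/mol, which is 2.3 kcal/mol too high. The potential stands in for ωB97M-V with def2-TZVPD. End minus start is 0.1 kcal/mol, too little to call one the lower.

Next, follow the ring arms around the carbonyl. At the outset C4 stands on the side of O2, and at the finish C1 does. At the outset the torsion angle O2-C5-N7-C1 is about -175°, at the top 61°, at the finish about 0°. At the top the torsion angle O2-C5-N7-C4 comes to -62°; it is about -10° at the outset and about 160° at the finish. At the top C4 and C1 straddle the carbonyl plane and lean toward O2.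

Now the bonds at C5. C5-N7 moves from 1.37 Å through 1.44 Å at the top to 1.38 Å. The guess of 1.45 Å for the axis at the saddle point lay 0.01 Å too long. C5-N3 moves from 1.38 Å through 1.36 Å at the top to 1.38 Å. At the outset C5-O2 is 1.22 Å, at the top 1.21 Å, at the finish 1.22 Å.

Last, the shape at each nitrogen. At the top the angle sum at N7 comes to about 330°; it is 358° at the outset and 357° at the finish. At the outset the twist about C5-N3 (zero when flat) is about 0°, at the top about 0°, at the finish about 5°. Only one of the two ways over the top was followed.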